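`O=[C:2]1[CH2:3]/[C:7](=C/Cc2ccccc2)[O:1]1`

Bonds C3-C2 and O1-C7 are the ones to read in `O=[C:2]1[CH2:3]/[C:7](=C/Cc2ccccc2)[O:1]1>>O=[C:2]=[O:1].C(Cc1ccccc1)=[C:7]=[CH2:3]`. The step drawn here, read from left to right, is a loss of carbon dioxide from a 4-alkylidene beta-lactone to an allene. The reactant is a four-membered lactone whose ring runs from O1 to C2, C3 and C7 and closes back on O1. C2 is the carbonyl carbon: it bears an oxygen outside the ring by a double bond and is joined by single bonds to the ring oxygen O1 and to C3. C3 is a methylene with two hydrogens, joined to C2 and C7. C7 bears no hydrogen; besides its single bonds to O1 and C3, it carries a double bond out of the ring to an alkene carbon. That alkene carbon has one hydrogen and a methylene group that ends in a phenyl ring. The ring opens in two places, as C3-C2 breaks and O1-C7 breaks, and two molecules result. C2-O1 rises to a double bond, which gives C2 two double bonds to oxygen in carbon dioxide. C3-C7 rises to a double bond, and C7 now bears two double bonds, one to C3 and one to the alkene carbon, in the allene. The two barriers told here count from the reactant at its lowest located minimum; in this class one molecule passes through the saddle point; all at B3LYP-D3(BJ)/def2-SVP, geometries and harmonic frequencies too, as an ideal gas at 298.15 K and 1 atm. Three terms lead from the electronic barrier to the free energy of activation: zero-point energy, thermal enthalpy, and minus the temperature times the entropy, each as a change. -3.0 kcal/mol: that is the correction of this step, whose barrier is 44.3 kcal/mol in electronic energy and 41.3 kcal/mol in free energy. One molecule keeps its translation and nearly all its rotation: the entropy term alone comes to -0.4 kcal/mol. Counted over 60 of the class's steps, the correction has a median of -3.9 kcal/mol; the middle four fifths reach from -4.5 kcal/mol to -3.1 kcal/mol; the step told here lies over that range. On a further step of the class take 3.9 kcal/mol off the electronic barrier and keep a margin of 0.8 kcal/mol: that held in at least four of five counted steps. Tried on this step: 44.3 kcal/mol with 3.9 kcal/mol taken off comes to 40.4 kcal/mol; the calculation gives 41.3 kcal/mol: 0.9 kcal/mol off, outside the margin.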